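`C[C:8]1(C)[C:1](=O)[O:7][C@@H:3]1CC#N`

The bonds to be made and broken among C8, C1, C3 and O7 are those of the reaction `C[C:8]1(C)[C:1](=O)[O:7][C@@H:3]1CC#N>>C[C:8](C)=[CH:3]CC#N.O=[C:1]=[O:7]`. As drawn, from left to right, this step is a loss of carbon dioxide from a beta-lactone ([2+2] cycloreversion to an alkene). The reactant `C[C:8]1(C)[C:1](=O)[O:7][C@@H:3]1CC#N` holds a four-membered ring, closed by C8, C1, O7 and C3 in that order. C1 is the carbonyl carbon of the ring, bonded to the ring oxygen O7 and to a second oxygen outside the ring. C8 bears two methyl groups, and C3 bears one hydrogen and a methylene group that carries the cyano group. C3 is the one stereocentre drawn in the reactant. No bond has to be made between atoms that are apart in the reactant. Two ring bonds, C8-C1 and C3-O7, break, and they stand opposite each other in the ring. C8-C3 rises to a double bond, which gives the alkene `CC(C)=CCC#N`. O7-C1 rises to a double bond, and C1 leaves with its two oxygens as `O=C=O`. A solvent model enters by single points alone, on the geometries optimised in the gas phase; a barrier is counted from the reactant at its lowest located minimum; all barriers rest on electronic energies from B3LYP-D3(BJ)/def2-SVP. From the gas phase to a conductor-like polarizable continuum model of toluene this step's barrier goes from 40.6 kcal/mol to 39.8 kcal/mol: a change of -0.8 kcal/mol. In the class as counted, 172 steps, the median of the shifts is -2.1 kcal/mol, and -3.5 kcal/mol to -0.3 kcal/mol is the span of eight in ten; this step, itself counted, lies within that span. Turning to a further step of this class, its barrier in the gas phase less 2.1 kcal/mol stands for the one in the conductor-like model of toluene; the margin on that is 1.8 kcal/mol, the farthest that the span runs from its median; the margin is on the shift alone, not on how true the continuum model is; with 1.8 kcal/mol of margin on 2.1 kcal/mol, eight cases of ten share the sign of the shift, while its size runs from -3.5 kcal/mol to -0.3 kcal/mol. Worked through for this step, 40.6 kcal/mol less 2.1 kcal/mol equals 38.5 kcal/mol, while the conductor-like model of toluene gives 39.8 kcal/mol, and that leaves 1.3 kcal/mol, inside the margin; had nothing been taken off, only 0.8 kcal/mol would lie between the two: this step is served better without the rule.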